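Start with the drawing, `C/[N:6]=[C:8](\C1CC1)[N-:3][N+:9]#[C:1]c1ccncc1>>C[n:6]1[c:8](C2CC2)[n:3][n:9][c:1]1-c1ccncc1`. A methyl group sits on N6, a cyclopropyl group sits on C8, and a pyridine ring sits on C1. Between C8 and C1 stand N3 and N9, and these two carry the formal charges, minus on N3 and plus on N9. The step drawn here, read from left to right, is a ring closure of an N-imidoyl nitrile imine to a 4H-1,2,4-triazole.

The product holds a five-membered ring. One new bond has to form to close it, and that bond is C1-N6. The drawing asks for other changes too. The C8-N6 double bond drops to a single bond, N3-C8 rises to a double bond, and C1-N9 starts out drawn as a triple bond.

As a bench chemist, I want to know a few things from this drawing. How close are N6 and C1 at the saddle point? How far have the neighbouring bonds moved by then? What happens to the charges on the two ends of the new bond? Charges are IAO charges and bond orders are Wiberg bond orders in the IAO basis, at B3LYP-D3(BJ)/def2-SVP.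

The optimised saddle point has a C1-N6 distance of 2.51 Å at the transition state, and the finished ring has a C1-N6 distance of 1.38 Å at the product end of the path. Turning to the bonding at the saddle point, the calculation has a bond order of 0.16 for C1-N6 at the transition state. C1-N6 has covered 10% of the way to its product bond order. The three neighbouring bonds stand at a bond order of 1.09 for N3-C8, a bond order of 2.18 for C1-N9 and a bond order of 1.73 for C8-N6. The saddle point is early.

For the charges, the path starts with N6 with a charge of -0.36 e at the reactant end of the path and C1 with a charge of 0.07 e. The saddle point then carries N6 with a charge of -0.33 e at the transition state and C1 with a charge of 0.13 e.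

Now for the question a chemist planning this ring closure asks next: how high is the climb? Here the level is ωB97M-V/def2-TZVP//B3LYP-D3(BJ)/def2-SVP in the gas phase, energies are told in enthalpy and a barrier is measured from the reactant at its lowest located minimum, save where something else is named. The calculation gives a barrier of 3.1 kcal/mol at ωB97M-V/def2-TZVP//B3LYP-D3(BJ)/def2-SVP in the gas phase, in enthalpy, above the reactant at its lowest located minimum. What does a solvent model do to that climb? Going from the gas phase to the SMD (solvation model based on density) continuum model of acetonitrile at B3LYP-D3(BJ)/def2-SVP, in electronic energy, moves the barrier, counted from the reactant at its lowest located minimum, by 0.8 kcal/mol: the two values count as about the same. And where does the step end? The ring closure comes out with a -62.2 kcal/mol reaction energy at ωB97M-V/def2-TZVP//B3LYP-D3(BJ)/def2-SVP in the gas phase, in enthalpy, between the reactant and the product, each at its lowest located minimum.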